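Which bonds does the step `C[n:9]1[n:3][c:5](-c2ccc(Cl)cc2)[o:7][c:8]1=O>>C[N-:9][N+:3]#[C:5]c1ccc(Cl)cc1.O=[C:8]=[O:7]` break and make, and what stands at its reacting atoms?

The step drawn here, read from left to right, is a loss of carbon dioxide from a 1,3,4-oxadiazol-2(3H)-one to a nitrile imine.

The bonds to be broken are C5-O7 and N9-C8, and no bond is made between two atoms that are unbonded on the left. Two other bonds change as drawn: C8-O7 rises to a double bond, and C5-N3 rises to a triple bond. On the left stands one neutral molecule built on a five-membered ring of two nitrogens, two carbons and one oxygen. In this ring, N9 carries a methyl group, C5 carries a para-chlorophenyl group, and C8 carries a carbonyl oxygen outside the ring. Both bonds that break are ring bonds, one on each side of the pair C8 and O7, and that pair leaves the ring as one unit. On the right stand two molecules. One is carbon dioxide, in which C8 holds O7 and the former carbonyl oxygen, each by a double bond. The other is the nitrile imine, an open chain that runs from the methyl group through N9, with a formal negative charge, and N3, with a formal positive charge, to C5 and its para-chlorophenyl group.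

One set of geometries, optimised at B3LYP-D3(BJ)/def2-SVP, serves both levels; by reaction energy is meant the difference between the separate, relaxed molecules of the two sides; all energies are electronic energies in the gas phase.

From B3LYP/def2-SVP to B3LYP-D3(BJ)/def2-SVP this step's reaction energy goes from 45.5 kcal/mol to 49.9 kcal/mol: a shift of +4.4 kcal/mol.

Within the class, over 111 counted steps, the shift has a median of +4.6 kcal/mol, eight of ten from +3.9 kcal/mol to +5.1 kcal/mol; this step, one of those counted, lies inside that span.

With a further step of this class in hand, the reaction energy at B3LYP-D3(BJ)/def2-SVP is estimated as the one at B3LYP/def2-SVP plus 4.6 kcal/mol, usually to within 0.7 kcal/mol, as far as that span reaches from the median; such a margin covers the move from one level to the other and says nothing of the error left at the second.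

On this step: 45.5 kcal/mol plus 4.6 kcal/mol gives 50.1 kcal/mol; at B3LYP-D3(BJ)/def2-SVP the calculation gives 49.9 kcal/mol; 0.2 kcal/mol apart, inside the margin.

How often such an estimate holds was counted on some computed cases of the class; for further cases it may hold less often.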